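How high is the barrier for this ring motion? The drawing comes first: `n1c2c(cc(Cc3ccccc3)c1)N(CC2(C)C)C(=O)[CH2:6][N:7]1[C@@H:8]([C:5](N(C)C)=O)[CH2:4][NH:3][C@H:10]([CH3:2])[CH2:9]1`. The six-membered ring runs C10-C9-N7-C8-C4-N3, closed by the bond from N3 back to C10, and its whole perimeter is the moving part. What happens here is a piperazine ring leaving its chair. The nitrogens N3 and N7 face each other across the ring. The methyl carbon C2 hangs on C10, the dimethylamide carbonyl carbon C5 sits on C8, the acetamide arm enters through C6 on N7, and N3 carries H3. Behind structures and energies stands OrbMol v2 (a neural network potential). C2 on C10 is axial, C6 on N7 is equatorial, C5 on C8 is axial and H3 on N3 is equatorial in the starting chair.

The forecaster began from the two carbon substituents, which lay across the ring from each other on opposite faces and which, being axial, each suffered syn-axial contacts, softened by the absence of any axial carbon group on N3 or N7. The axial amide looked deliberate, for an equatorial group on C8 would have been gauche to the bulky arm on N7, and the chair was judged somewhat strained but well settled. Leaving it was taken to demand passage through an eclipsed, half-chair-like region around one ring torsion, at about the price paid by a plain six-membered ring. The carbon-nitrogen bonds and the nitrogen lone pairs were thought to trim that torsional cost, with nitrogen, N7 above all, able to flatten or invert a little. The diaxial pair was counted as a further help, since C2 and C5 swing outward as the ring twists and give up their axial contacts before the transition state. Against this stood the rotation of the dimethylamide and the N7 arm, which had to keep clear of each other, while no strong hydrogen bond was lost with N3-H3 pointing outward. The forecast settled on a barrier slightly below the ordinary value.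

The calculation then follows the ring through its transition state to the next minimum. The potential approximates ωB97M-V/def2-TZVPD. A chair lies at the start and a twist-boat at the end. At the saddle point the total pucker of the ring comes to 0.53 Å; it is 0.56 Å in the chair and 0.74 Å in the twist-boat. At the saddle point the sum of the three bond angles at N3 comes to 343°; it is about 335° in the chair and about 330° in the twist-boat. The measure is gas-phase electronic energy, from the first minimum. The chair faces a barrier of 9.2 kcal/mol. The path started from one initial conformer. The guess for the barrier, 8.8 kcal/mol, ended up 0.4 kcal/mol too low. The end minus the start is 0.7 kcal/mol, too little to call one the lower. A chair with an axial group need not be the lower of the ring's two chairs. The step ends before the opposite chair, which was not calculated.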